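Begin at the reactant end of the path, before any bond has started to change. Here is the whole step, with its reacting atoms labelled: `CCO[C:6]1=[C:9](C#N)[C@@H:8]2O[C@H:5]1[CH:4]=[CH:1]2>>CCO[c:6]1[c:9](C#N)[cH:8]o[cH:5]1.[CH:1]#[CH:4]`. The step drawn here, read from left to right, is a retro-Diels-Alder loss of an alkyne from a 7-oxanorbornadiene to a furan.

What sits at that reactant end? Take `CCO[C:6]1=[C:9](C#N)[C@H:8]2[CH:1]=[CH:4][C@@H:5]1O2` and walk round it with me. It has two bridgehead carbons, C5 and C8, and each carries one hydrogen. Three bridges run between them. One bridge is a single oxygen atom. A second runs through C4 and C1, two carbons joined by a double bond, and each of these carries one hydrogen and no other group. The third runs through C6 and C9, again two carbons joined by a double bond, and this is where the substituents stand. C6 bears the ethoxy group, attached through its oxygen, and C6 is bonded to C5. C9 bears the cyano group, and C9 is bonded to C8. Walk the six carbons of the two carbon bridges and their bridgeheads and you go round a six-membered ring. Walk through the oxygen and either carbon bridge and you go round a five-membered ring.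

Which bonds have to go? Two of them, each joining a bridgehead to the bridge without substituents: C8-C1 breaks and C5-C4 breaks. What does that leave? C1 and C4 depart as the alkyne `[CH:1]#[CH:4]`, and C4-C1 ends as a triple bond. C5, C6, C9, C8 and the bridging oxygen stay in one five-membered ring, the furan `CCO[c:6]1[cH:5]o[cH:8][c:9]1C#N`. In that ring C8-C9 rises to a double bond, C6-C5 rises to a double bond, and C9-C6 drops to a single bond. The oxygen keeps its two bonds, to C5 and to C8. The ethoxy group stays on C6, the cyano group stays on C9, and C5 and C8 keep their hydrogens. Now look at where the two breaking bonds stand. C8-C1 starts at the bridgehead next to C9, the carbon with the cyano group. C5-C4 starts at the bridgehead next to C6, the carbon with the ethoxy group.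

Energies are electronic, at B3LYP-D3(BJ)/def2-SVP in the gas phase, counted from the minimum at the reactant end of the path; how far a bond has come means the share made of its change in Wiberg bond order between the path's two ends. This step's barrier is 42.5 kcal/mol and its reaction energy +22.0 kcal/mol. The saddle point in numbers: C8-C1 2.15 Å (bond order 0.38) and C5-C4 2.24 Å (bond order 0.34). The 224 steps of its class, computed alike, have a median of 60% for how far the two breaking bonds have come at the saddle point, and eight of ten lie between 59% and 63%; here it is 63% on the mean: this step lies at the upper edge of that span, within a point of its end. Of these steps the half with a reaction energy of +11.2 kcal/mol or under has its saddle points at a median of 60%, the other half at 61%: within a point of each other: in this class the two halves do not part; this step is of the more uphill half. Over 167 classes computed alike the classes' saddle points lie at a median of 26% in the most downhill third of the classes, by their median reaction energies (-107.9 kcal/mol to -35.0 kcal/mol), of 39% in the middle third and of 51% in the third at the uphill end (-7.8 kcal/mol to +38.4 kcal/mol); this step's class, at +11.2 kcal/mol, stands in the last third; for related steps textbooks know this direction, the more downhill the earlier the saddle point, as the Hammond postulate. On a next step of this step's class allow for 3 points to either side of the class's median: eight of ten or more of its steps lie within that.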